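`C[C@@H:3](CC=O)[C:7]#[N:9]`

Note to self on the cyano swap in this small aldehyde. C3 holds four different things: a hydrogen, a methyl group, a methylene group that carries an aldehyde group, and the cyano group, whose carbon is C7 and whose nitrogen is N9: `C[C@@H:3](CC=O)[C:7]#[N:9]>>C[C@@H:3](CC=O)[N+:9]#[C-:7]`. In this step, as in every member of its class, a carbon-nitrogen bond forms and a carbon-carbon bond breaks; the members are steps that start from one molecule, all from two public data sets and recomputed here. Of a structure only the changing bonds, and which of them have an atom in common, decide on membership; 10 non-hydrogen atoms is the largest member's size.

The reactant is an open-chain nitrile with a stereocentre at C3, and the aldehyde carbon stands two bonds away from that centre. C3 starts with three carbon neighbours, one of them C7. N9 starts out bonded to C7 alone, through a triple bond, and neither atom carries a formal charge. The step changes which end of that two-atom unit is attached to C3: C3-C7 breaks and C3-N9 forms, in the same step. The product is an isocyanide. C3 now has two carbon neighbours, the methyl and the methylene, and N9 as its new nitrogen neighbour. N9 carries a positive formal charge and C7, now a terminal carbon bonded to N9 alone, carries a negative one, leaving the molecule neutral overall.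

Counted from the minimum at the reactant end of the path: electronic energies, gas phase, geometries from B3LYP-D3(BJ)/def2-SVP throughout. This step's barrier reads 62.5 kcal/mol at B3LYP/def2-SVP and 62.1 kcal/mol at B3LYP-D3(BJ)/def2-SVP, a move by -0.4 kcal/mol. The class's own record, 297 steps computed alike: a median move of -0.3 kcal/mol, eight of ten from -1.0 kcal/mol to +0.4 kcal/mol: this step lies inside that span. The class's median move is small, -0.3 kcal/mol, so it is the allowance that counts; for a next step computed alike expect the barrier at B3LYP-D3(BJ)/def2-SVP within 0.7 kcal/mol of its barrier at B3LYP/def2-SVP plus the class's median: in the class itself that held for eight of ten or more of the steps. On this step itself the barrier at B3LYP/def2-SVP lies 0.4 kcal/mol from the one at B3LYP-D3(BJ)/def2-SVP; the median added brings it to 62.2 kcal/mol, 0.1 kcal/mol away: within the allowance. The 297 steps counted include this step.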